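At the reactant end of the path every bond is still as drawn, and two molecules are present: `O=c1o[cH:4][cH:3][c:7](-c2ccccc2)[cH:5]1` and `CO[C:9]#[CH:6]`. Across the whole step they go over into one: `O=c1o[cH:4][cH:3][c:7](-c2ccccc2)[cH:5]1.CO[C:9]#[CH:6]>>CO[C:9]1=[CH:6][C@@H:4]2OC(=O)[C@H:5]1[C:7](c1ccccc1)=[CH:3]2`. As drawn, from left to right, this step is a Diels-Alder reaction of a 2-pyrone with an alkyne.

What is the ring partner? It is a six-membered ring of five carbons and one oxygen. The ring oxygen is bonded to C4 and to a carbonyl carbon, and that carbonyl carbon is bonded to C5. Going round the other way, C4 is joined to C3, C3 to C7 and C7 to C5. These four carbons form the reacting stretch of the ring, with C4 and C5 at its ends.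

What does the alkyne bring? It has two carbons, C9 and C6, joined by a triple bond. It is a terminal alkyne: C6 carries a hydrogen, and C9 carries a methoxy group through that group's oxygen.

What sits at the reacting atoms of the ring? C4 carries a hydrogen and has the ring oxygen as a neighbour. C5 also carries a hydrogen, and its neighbours are the carbonyl carbon and C7. C3 carries a hydrogen. C7 carries the phenyl group, which places that group on the atom next to C5.

Which new bonds does the step make? Two bonds form, both between the two molecules. C5-C9 forms, joining the ring carbon beside the carbonyl carbon to the alkyne carbon with the methoxy group. C4-C6 forms, joining the ring carbon beside the ring oxygen to the alkyne carbon with the hydrogen.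

What becomes of the bonds already there? C5-C7 drops to a single bond, and C3-C4 drops to a single bond. C7-C3 rises to a double bond. C9-C6 goes from a triple bond to a double bond.

What stands at the product end? One molecule, `CO[C:9]1=[CH:6][C@@H:4]2OC(=O)[C@H:5]1[C:7](c1ccccc1)=[CH:3]2`. In it C4 and C5 are linked by three bridges of two atoms each. One bridge is C6 and C9, with a double bond and the methoxy group on C9. Another is C3 and C7, with a double bond and the phenyl group on C7. The third is the ring oxygen with the carbonyl carbon.

At B3LYP-D3(BJ)/def2-SVP in the gas phase: electronic energies, counted from the complex of the two partners; a bond's progress is the share made of its change in Wiberg bond order between the path's two ends. This step's barrier is 26.3 kcal/mol and its reaction energy -39.8 kcal/mol. The saddle point in numbers: C5-C9 2.22 Å (bond order 0.30) and C4-C6 2.28 Å (bond order 0.30).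

31%: so far, on the mean, the two forming bonds have come at the saddle point; over 157 steps of the class, computed alike, the median is 33%, and the middle eight tenths run from 31% to 35%: this step lies at the lower edge of that span, within a point of its end. Halved at the median of their reaction energies, -31.9 kcal/mol, these steps show a median of 32% at the saddle points of the more downhill half and of 34% in the other half: in this class the bonds have come less far at the saddle points of the more downhill steps; this step is of the more downhill half. Its class beside two others computed alike, in the order of their median reaction energies; each gives that median and the median of how far the bonds have come at the saddle points: 359 steps of the kind a 1,3-dipolar cycloaddition of an azimine to an alkyne: -50.3 kcal/mol, 30%; this step's own class, 157 steps: -31.9 kcal/mol, 33%; 138 steps of the kind a [1,5]-sigmatropic shift of an acyl group around a cyclopentadiene ring: -1.4 kcal/mol, 50%. Eight of ten or more of the steps of this step's class keep within 2 points of its median; allow for as much on a next step of the class; less far the more downhill that next step is.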